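`C[C-:2](C)[NH+:8]=[CH2:5].C[CH3:7]`

The bonds to be made and broken run between C2, H7, C5 and C7, as this reaction draws them: `C[C-:2](C)[NH+:8]=[CH2:5].C[CH3:7]>>C[CH:2](C)[NH:8][CH2:5][CH2:7]C`. The steps classed with this one are steps that start from two molecules, taken from a public data set and computed anew; they share one pattern of bonds with it: a carbon-carbon bond forms, a carbon-hydrogen bond forms, a carbon-hydrogen bond breaks and a carbon-nitrogen double bond becomes a single bond. The class takes in which changing bonds share an atom and leaves out all else in a structure; in size the members go up to 9 non-hydrogen atoms. Here C2-H7 and C5-C7 form, and C7-H7 breaks. One partner is the azomethine ylide `C[C-:2](C)[NH+:8]=[CH2:5]`, a chain of C2, N8 and C5. C2 carries the formal negative charge and two methyl groups, and it bears no hydrogen. N8 carries the formal positive charge and one hydrogen; it is single-bonded to C2 and double-bonded to C5. C5 is a methylene end with two hydrogens. The other partner is ethane, `C[CH3:7]`: C7 is one of its two methyl carbons, and H7 is one of the three hydrogens on C7. H7 passes from C7 to C2, and C7 joins C5. C5-N8 drops to a single bond. At the saddle point the reacting atoms form a ring of five atoms: C2, N8, C5, C7 and H7. The product is the neutral secondary amine `C[CH2:7][CH2:5][NH:8][CH:2](C)C`. C2 now bears the former H7 and its two methyl groups, an isopropyl group on N8, while C5, C7 and the remaining methyl carbon make up a propyl group on N8. Electronic energies in the gas phase, barriers from the separated molecules; both levels on geometries from B3LYP-D3(BJ)/def2-SVP. From B3LYP-D3(BJ)/def2-SVP to ωB97M-V/def2-TZVP this step's barrier goes from 35.8 kcal/mol to 37.7 kcal/mol: by +1.9 kcal/mol. Among the 54 steps of its class computed alike the median move is +3.3 kcal/mol; between +0.2 kcal/mol and +5.4 kcal/mol lie eight of ten: this step lies inside that span. What carries over to a next step computed alike is the barrier at B3LYP-D3(BJ)/def2-SVP plus the class's median, with an allowance of 3.1 kcal/mol, as an estimate of the barrier at ωB97M-V/def2-TZVP: eight of ten or more of the counted steps lay inside. This step's own barriers, 35.8 kcal/mol at B3LYP-D3(BJ)/def2-SVP and 37.7 kcal/mol at ωB97M-V/def2-TZVP, differ by 1.9 kcal/mol; the class's median added gives a sum of 39.1 kcal/mol, 1.4 kcal/mol away: within the allowance. This step belongs to the 54 steps counted.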